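The ring where the bonds change comes first. At the saddle point the reacting atoms form a ring of four atoms, and the forming bond also closes a ring of three atoms through a spectator nitrogen. I start from `C[c:5]1[nH][n:4][cH:7][c:6]1N`, a ring of five atoms with a methyl group on C5 and an amino group on C6. N4 and C5 are not bonded to each other in the reactant. Each of them is bonded to the ring nitrogen that carries a hydrogen. I commit to that reading and move on.

Now the product, `C[C@@:5]12N[N:4]1[CH:7]=[C:6]2N`. C5-N4 forms. That new bond runs across the old ring, so two rings share it. One holds C5, N4 and the nitrogen with the hydrogen. The other holds C5, N4, C7 and C6. C5 now carries four single bonds: to the methyl group, to the two nitrogens and to C6. In the drawing the double bond lies between C6 and C7. The amino group stays on C6. No atom leaves and none arrives, so this is an isomerisation inside one molecule.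

That settles the step. The whole of it is `C[c:5]1[nH][n:4][cH:7][c:6]1N>>C[C@@:5]12N[N:4]1[CH:7]=[C:6]2N`.

Next I need energies, and a convention for them. I fix it now: what follows is electronic energy at B3LYP-D3(BJ)/def2-SVP in the gas phase wherever nothing else is named, with each barrier counted from the minimum at the reactant end of the path.

How high is the saddle point above the reactant minimum? For the closure of C5-N4 the calculation gives a 109.9 kcal/mol barrier in electronic energy above the minimum at the reactant end of the path at B3LYP-D3(BJ)/def2-SVP in the gas phase. Where does the bicyclic product lie? The calculation gives a reaction energy of 79.1 kcal/mol in electronic energy between the minima at the two ends of the path at B3LYP-D3(BJ)/def2-SVP in the gas phase.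

How far does the barrier move when the level changes? I stay with the same functional and take away the dispersion term. The calculation then gives a 109.6 kcal/mol barrier in electronic energy above the minimum at the reactant end of the path at B3LYP/def2-SVP//B3LYP-D3(BJ)/def2-SVP in the gas phase. For the product it gives a reaction energy of 78.6 kcal/mol in electronic energy between the minima at the two ends of the path at B3LYP/def2-SVP//B3LYP-D3(BJ)/def2-SVP in the gas phase. As for the term itself, at B3LYP-D3(BJ)/def2-SVP, in electronic energy, the D3(BJ) dispersion term moves the barrier, counted from the minimum at the reactant end of the path, by 0.4 kcal/mol, which counts as about the same.

Now the other functional, with its other basis set. What does it make of the barrier and of the product? The calculation gives a 106.5 kcal/mol barrier in electronic energy above the minimum at the reactant end of the path at M06-2X/def2-TZVP//B3LYP-D3(BJ)/def2-SVP in the gas phase. For the product it gives a reaction energy of 73.0 kcal/mol in electronic energy between the minima at the two ends of the path at M06-2X/def2-TZVP//B3LYP-D3(BJ)/def2-SVP in the gas phase. Set against the level of the geometries, going from B3LYP-D3(BJ)/def2-SVP to M06-2X/def2-TZVP//B3LYP-D3(BJ)/def2-SVP, in electronic energy in the gas phase, lowers the barrier, counted from the minimum at the reactant end of the path, by 3.5 kcal/mol.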